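`Cl[C:6]#[N+:8][N-:3]c1ccccc1.NC(=O)[CH:1]=[CH2:4]`

Straight off the drawing: chlorine sits on C6, a phenyl ring on N3, a primary amide on C1, and C4 is a bare methylene end, in `Cl[C:6]#[N+:8][N-:3]c1ccccc1.NC(=O)[CH:1]=[CH2:4]>>NC(=O)[C@@H:1]1[N:3](c2ccccc2)[N:8]=[C:6](Cl)[CH2:4]1`. The step drawn here, read from left to right, is a 1,3-dipolar cycloaddition of a nitrile imine to an alkene. On the left stand two separate molecules. The nitrile imine has a formal positive charge on N8 and a negative one on N3, with a carbon-nitrogen triple bond at its chlorine end. The alkene is acrylamide, whose carbon-carbon double bond is C4-C1, with C1 the inner carbon next to the amide and C4 the terminal one. On the right stands one molecule, a pyrazoline: a five-membered ring with two adjacent nitrogens. Two bonds form. C6-C4 is a new bond, joining the chlorine-bearing carbon of the nitrile imine to the methylene end of the alkene. N3-C1 is a new bond too, joining the phenyl-bearing nitrogen to the amide-bearing carbon. Nothing is lost outright: no atom leaves, and no link between two atoms disappears. C4-C1 drops to a single bond. The nitrile imine's carbon-nitrogen triple bond is drawn as a double bond in the ring. The product's drawing carries no formal charges. C1 is a stereocentre in the product, drawn as a single enantiomer. Both reaction energies are taken between the separate, relaxed molecules of the two sides, the reactant side's energy being taken off the product side's; in this class two molecules become one; the geometries, the harmonic frequencies and the energies all come from one level, B3LYP-D3(BJ)/def2-SVP in the gas phase; 298.15 K, every species an ideal gas at 1 atm. The electronic reaction energy of this step, -72.1 kcal/mol, becomes -53.7 kcal/mol in free energy: the correction amounts to +18.4 kcal/mol. By itself the entropy term is +14.7 kcal/mol: of two molecules' translation and rotation only one molecule's is left in the product; the rest of the correction, +3.7 kcal/mol, is zero-point energy and thermal enthalpy. Across all classes, over 22,021 computed steps in which two molecules become one (none larger than 28 non-hydrogen atoms), the median correction is +18.1 kcal/mol, four in five from +16.1 kcal/mol to +19.7 kcal/mol; for a step whose class is not counted, that gives: electronic reaction energy plus 18.1 kcal/mol, margin 2.0 kcal/mol. The margin is too narrow for some kinds of joining, though, whose correction is only about 15 kcal/mol. In this class by itself 324 steps are counted: a median correction of +19.0 kcal/mol, with four in five from +18.1 kcal/mol to +20.4 kcal/mol; the step told here stands inside that range. The class's rule gives a further step's reaction energy in free energy as its electronic reaction energy plus 19.0 kcal/mol, give or take 1.4 kcal/mol, as far as that range reaches from the median; a margin here is on the correction alone, not on the reaction energy's own accuracy. Worked on this step, the rule by the count of molecules gives -54.0 kcal/mol; computed: -53.7 kcal/mol; 0.3 kcal/mol apart, inside the count's margin of 2.0 kcal/mol. With the class known, -72.1 kcal/mol plus 19.0 kcal/mol comes to -53.1 kcal/mol, which leaves 0.6 kcal/mol to the computed -53.7 kcal/mol, inside the class's margin of 1.4 kcal/mol; on this step the rule by the count of molecules is the closer of the two.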